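Two small molecules meet here, and the groups on their reacting atoms can be read straight from the drawings. In `C[C:1]#[N+:5][CH2-:3]`, C1 bears a methyl group and is bonded to the central nitrogen N5, which carries the formal positive charge; the other end, C3, is a methylene carbon with the formal negative charge. In `COC[C:8]#[C:7]C`, the triple bond C7-C8 has a methyl group on C7 and a methoxymethyl group on C8, and the oxygen stands one carbon away from C8. Neither carbon of the triple bond carries a hydrogen.

The fork lies in how these ends pair up. Path 1, `C[C:1]#[N+:5][CH2-:3].COC[C:8]#[C:7]C>>COC[C:8]1=[C:7](C)[C:1](C)=[N:5][CH2:3]1`, forms C1-C7 and C3-C8. Path 2, `C[C:1]#[N+:5][CH2-:3].COC[C:8]#[C:7]C>>COC[C:8]1=[C:7](C)[CH2:3][N:5]=[C:1]1C`, forms C1-C8 and C3-C7. Two bonds form on each path, and either way a five-membered ring with one nitrogen closes. The products are `COC[C:8]1=[C:7](C)[C:1](C)=[N:5][CH2:3]1` from path 1 and `COC[C:8]1=[C:7](C)[CH2:3][N:5]=[C:1]1C` from path 2. In the product of path 1, the methylene carbon C3 is bonded to the carbon with the methoxymethyl group, and the two methyl-bearing carbons C1 and C7 are neighbours. In the product of path 2, C1 is bonded to the carbon with the methoxymethyl group, and C3 is bonded to the methyl-bearing C7.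

The forecaster reasoned that C1 would act as a nucleophilic, almost carbene-like centre. The forecaster argued that the methoxymethyl group would withdraw weakly through its oxygen and would place the larger unoccupied-orbital coefficient on C7. The forecaster reasoned that C1 should therefore seek C7. The forecaster thought that path 2 would pair the methyl on C1 with the methoxymethyl on C8 at one new bond. The forecaster judged that path 1 would spread these groups over its two new bonds. The forecaster expected that path 1 would have the lower barrier.

Energies are given in electronic energy at ωB97M-V/def2-TZVP//B3LYP-D3(BJ)/def2-SVP in the gas phase and a barrier is counted from the separated molecules, unless something else is named. The blind forecast that path 1 would have the lower barrier does not hold: the barrier in electronic energy above the separated molecules at ωB97M-V/def2-TZVP//B3LYP-D3(BJ)/def2-SVP in the gas phase on path 2, 8.0 kcal/mol, and that on path 1, 8.9 kcal/mol, are about the same.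

The next question is how far the new bonds have come at each saddle point. The bond orders are of Wiberg's kind, in the IAO basis and the charges are IAO charges, at B3LYP-D3(BJ)/def2-SVP. Two bonds are in the making on each side. C1-C7 has made 19% of its change in bond order at the transition state of path 1, and C3-C8 has made 18% of its change in bond order. At the transition state of path 1, C1-C7 and C3-C8 are about equally far along. The other pairing of atoms comes next: C1-C8 has made 18% of its change in bond order at the transition state of path 2, and C3-C7 has made 19% of its change in bond order. C3-C7 and C1-C8 are about equally far along at the transition state of path 2. The transition state is early in both paths.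

Now the energies of the two saddle points, set side by side. The barrier in electronic energy above the separated molecules at ωB97M-V/def2-TZVP//B3LYP-D3(BJ)/def2-SVP in the gas phase of path 1 and that of path 2 lie 0.9 kcal/mol apart, which counts as about the same. Path 2 and path 1 lie too close to name a winner.

At the ends of the ylide, the two paths are about the same in the charge on C1 and the charge on C3, all at the transition state. The carbons of the triple bond carry -0.12 e on C8 at the transition state of path 1 and -0.06 e on C7. The other pairing shows -0.11 e on C8 at the transition state of path 2 and -0.07 e on C7.

For the two products, the reaction energy in electronic energy between the separate, relaxed molecules of the two sides at ωB97M-V/def2-TZVP//B3LYP-D3(BJ)/def2-SVP in the gas phase on path 2, -97.0 kcal/mol, and that on path 1, -96.4 kcal/mol, are about the same. A second pair of barriers remains: the barrier in electronic energy above the separated molecules at B3LYP-D3(BJ)/def2-SVP in the gas phase on path 2, 4.5 kcal/mol, is lower than that on path 1, 6.3 kcal/mol.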